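`F[C:5]F.CCOC(=O)[C:2]#[C:8]C(F)(F)F`

Two bonds have to be made here, C5-C2 and C5-C8, and none has to be broken: `F[C:5]F.CCOC(=O)[C:2]#[C:8]C(F)(F)F>>CCOC(=O)[C:2]1=[C:8](C(F)(F)F)[C:5]1(F)F`. The step drawn here, read from left to right, is an addition of a singlet carbene to an alkyne (a cyclopropene forms). On the left stand two molecules. The carbene `F[C:5]F` is difluorocarbene: its one carbon, C5, has two bonds, both to fluorine, and is joined to no other atom. The alkyne `CCOC(=O)[C:2]#[C:8]C(F)(F)F` carries its triple bond between C2 and C8, and the two ends differ: C2 bears the ethyl ester group, attached through the carbonyl carbon, while C8 bears the trifluoromethyl group. Neither C2 nor C8 has a hydrogen. On the right stands a single molecule, the cyclopropene `CCOC(=O)[C:2]1=[C:8](C(F)(F)F)[C:5]1(F)F`, with one three-membered ring. Its ring atoms are C2, C8 and C5. C5 is now a ring carbon with four single bonds, two to fluorine, one to C2 and one to C8. C2-C8 is drawn as a double bond in the ring, where the alkyne had it triple. Only the level of the energy changes: the geometries are those of B3LYP-D3(BJ)/def2-SVP; electronic energies in the gas phase are used throughout; reaction energies are differences between the separate, relaxed molecules of the two sides. This step's reaction energy is -56.4 kcal/mol at B3LYP-D3(BJ)/def2-SVP and -50.8 kcal/mol at ωB97M-V/def2-TZVP: the reaction energy shifts by +5.6 kcal/mol. In this class, with 239 steps counted, the median shift is +6.1 kcal/mol, with eight of ten between +5.0 kcal/mol and +7.3 kcal/mol; this step is among those counted and lies inside that span. For a further step of this class, add 6.1 kcal/mol to the value at B3LYP-D3(BJ)/def2-SVP, and the result estimates its reaction energy at ωB97M-V/def2-TZVP, with a margin of 1.2 kcal/mol, as far as that span reaches from the median; such a margin covers the move from one level to the other and says nothing of the error left at the second. Applied to this step, the rule turns -56.4 kcal/mol into -50.3 kcal/mol (plus 6.1 kcal/mol); the value computed at ωB97M-V/def2-TZVP is -50.8 kcal/mol; the difference, 0.5 kcal/mol, is inside the margin.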